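In the reaction `O=[c:7]1[o:8][c:6](-c2ccc(-c3ccoc3)s2)[n:4][s:3]1>>O=[C:7]=[O:8].c1cc(-c2ccc([C:6]#[N+:4][S-:3])s2)co1`, the five-membered ring of the reactant holds S3, N4, C6, O8 and C7. The ring atom C7 carries the exocyclic carbonyl oxygen and is bound to both S3 and O8. The ring atom C6, bound to N4 and O8, carries a thiophene ring, and that thiophene ring bears a furan ring in turn. The step drawn here, read from left to right, is a loss of carbon dioxide from a 1,3,4-oxathiazol-2-one to a nitrile sulfide. As drawn, C6-O8 breaks and S3-C7 breaks. The atoms C7 and O8 leave with the carbonyl oxygen as carbon dioxide, and C6, N4 and S3 remain as the nitrile sulfide `[S-][N+]#Cc1ccc(-c2ccoc2)s1`.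

From the structures one would expect the thienyl chain on C6 to stabilise the developing dipole by delocalisation and to ease the barrier slightly. The forecaster reasoned that the essential cost would remain the breaking of two ring bonds. The forecaster judged that carbon dioxide should repay much of the cost of a high-energy nitrile sulfide. The forecaster also reasoned that the cyclic reactant should enjoy some stabilisation and that the dipole should be reactive, leaving the electronic energy uphill.

How high is the saddle point between these two ends? Here, energies are given in electronic energy at ωB97M-V/def2-TZVP//B3LYP-D3(BJ)/def2-SVP in the gas phase, unless something else is named, and a barrier is counted from the reactant at its lowest located minimum. For this saddle point the calculation has a 41.9 kcal/mol barrier in electronic energy above the reactant at its lowest located minimum at ωB97M-V/def2-TZVP//B3LYP-D3(BJ)/def2-SVP in the gas phase. The blind forecast of 33.0 kcal/mol for the barrier in electronic energy above the reactant at its lowest located minimum at ωB97M-V/def2-TZVP//B3LYP-D3(BJ)/def2-SVP in the gas phase came out 8.9 kcal/mol too low.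

How does that number change with the kind of energy? Zero-point energy is the vibrational energy that a molecule retains even in its lowest vibrational state. With this term the climb comes to a 39.8 kcal/mol barrier in electronic energy with zero-point energy above the reactant at its lowest located minimum at ωB97M-V/def2-TZVP//B3LYP-D3(BJ)/def2-SVP in the gas phase. The next kind of energy brings a 40.3 kcal/mol barrier in enthalpy above the reactant at its lowest located minimum at ωB97M-V/def2-TZVP//B3LYP-D3(BJ)/def2-SVP in the gas phase. The harmonic treatment then yields a 37.9 kcal/mol barrier in free energy (harmonic, 1 atm) above the reactant at its lowest located minimum at ωB97M-V/def2-TZVP//B3LYP-D3(BJ)/def2-SVP in the gas phase. Treating the low modes after Grimme yields a 38.7 kcal/mol barrier in free energy (low modes after Grimme, 1 atm) above the reactant at its lowest located minimum at ωB97M-V/def2-TZVP//B3LYP-D3(BJ)/def2-SVP in the gas phase. The other standard state comes with a 38.7 kcal/mol barrier in free energy (low modes after Grimme, 1 M) above the reactant at its lowest located minimum at ωB97M-V/def2-TZVP//B3LYP-D3(BJ)/def2-SVP in the gas phase.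

And how does the climb respond to the method, on unchanged structures? Keeping the structures of the saddle point and of the minima on both sides as B3LYP-D3(BJ)/def2-SVP gave them, the barrier in electronic energy above the reactant at its lowest located minimum in the gas phase is 33.8 kcal/mol at B3LYP-D3(BJ)/def2-SVP, 34.4 kcal/mol at B3LYP-D3(BJ)/6-31G(d), 38.4 kcal/mol at M06-2X/6-311+G(d,p), 40.9 kcal/mol at PBE0-D3(BJ)/def2-TZVP and 41.9 kcal/mol at ωB97M-V/def2-TZVP. Step by step, in electronic energy in the gas phase, the change from B3LYP-D3(BJ)/def2-SVP to M06-2X/6-311+G(d,p)//B3LYP-D3(BJ)/def2-SVP raises the barrier, counted from the reactant at its lowest located minimum, by 4.6 kcal/mol.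

Solvent models come last. Going from the gas phase to a conductor-like polarizable continuum model of acetonitrile at B3LYP-D3(BJ)/def2-SVP, in electronic energy, lowers the barrier, counted from the reactant at its lowest located minimum, by 1.2 kcal/mol. Next, going from the gas phase to a conductor-like polarizable continuum model of toluene at B3LYP-D3(BJ)/def2-SVP, in electronic energy, moves the barrier, counted from the reactant at its lowest located minimum, by 0.6 kcal/mol, which counts as about the same.

Where does the step lead? The path ends with a 17.8 kcal/mol reaction energy in electronic energy between the minima at the two ends of the path at ωB97M-V/def2-TZVP//B3LYP-D3(BJ)/def2-SVP in the gas phase. The products give a 22.1 kcal/mol reaction energy in electronic energy between the separate, relaxed molecules of the two sides at ωB97M-V/def2-TZVP//B3LYP-D3(BJ)/def2-SVP in the gas phase. The blind forecast of 6.0 kcal/mol for the reaction energy in electronic energy between the separate, relaxed molecules of the two sides at ωB97M-V/def2-TZVP//B3LYP-D3(BJ)/def2-SVP in the gas phase came out 16.1 kcal/mol too low.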